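In `C/[N:3]=[CH:9]/O.C=[N:1][CH:4](C)C>>C=[N:1][CH:9](O)[N:3](C)[CH:4](C)C` the bonds to be made are N1-C9 and C4-N3, and the bond to be broken is C4-N1. What is called its class here: steps of two public data sets, computed anew, whose bonds form, break and change in order between the same elements and in the same pattern as this one's. In the same step C9-N3 drops to a single bond. One molecule is `C/[N:3]=[CH:9]/O`, an imidic acid. Its carbon C9 carries one hydrogen and a hydroxyl group and is doubly bonded to N3, and N3 carries a methyl group. The other molecule is `C=[N:1][CH:4](C)C`, an imine. Its nitrogen N1 is doubly bonded to a methylene carbon and singly bonded to C4. C4 is the carbon of an isopropyl group, and it bears one hydrogen and two methyl groups. The reacting atoms are N1, C9, N3 and C4, and at the saddle point they form a ring of four atoms. The isopropyl group is the part that changes its nitrogen: it leaves N1 and arrives on N3, attached through C4 on both sides. No hydrogen changes its atom in this step, and no formal charge is drawn on either side. The hydroxyl group and the hydrogen on C9, the methyl group on N3 and the methylene end on N1 all stay where they are. Two molecules enter and one comes out. The product is `C=[N:1][CH:9](O)[N:3](C)[CH:4](C)C`, with N1-C9 and C4-N3 as its new bonds. C9 now bears two nitrogens, N1 and N3, beside its hydroxyl group and hydrogen, and N3 now bears the isopropyl group beside its methyl group and C9. Counted from the separated molecules: electronic energies, gas phase, geometries from B3LYP-D3(BJ)/def2-SVP throughout. -7.9 kcal/mol: by so much this step's barrier moves from B3LYP/def2-SVP, 79.4 kcal/mol, to B3LYP-D3(BJ)/def2-SVP, 71.5 kcal/mol. Over 106 steps of the class, computed alike, that change has a median of -6.7 kcal/mol; its middle eight tenths run from -8.1 kcal/mol to -5.1 kcal/mol: this step lies inside that span. Add the class's median to a barrier at B3LYP/def2-SVP: in eight of ten or more of these steps the sum lay within 1.6 kcal/mol of the barrier at B3LYP-D3(BJ)/def2-SVP; on a next step of the class allow for as much. For this step too the sum came within the allowance: 72.7 kcal/mol, 1.2 kcal/mol from its barrier at B3LYP-D3(BJ)/def2-SVP; with nothing added the two barriers lie 7.9 kcal/mol apart; this step is itself among the 106 steps counted.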